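Let us start with the drawing and see what sits where: `CC[C:9]#[N+:5][CH2-:4].c1cncc([C:2]#[CH:7])c1>>CC[C:9]1=[N:5][CH2:4][C:2](c2cccnc2)=[CH:7]1`. On the left, C9 carries an ethyl group and is triply bonded to N5, which holds the formal positive charge. N5 carries C4, a methylene end with the formal negative charge. In the partner, the pyridine ring sits on C2, and C7 is the terminal alkyne carbon with its hydrogen. Two bonds form: C9-C7 and C4-C2. So the carbon with the ethyl group pairs with the terminal carbon, and the methylene end pairs with the carbon that bears the pyridine ring. C7-C2 and C9-N5 are each drawn triple on the left and double on the right. The product as drawn has a five-membered ring, with the ethyl group still on C9 and the pyridine ring still on C2.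

As drawn, from left to right, this step is a 1,3-dipolar cycloaddition of a nitrile ylide to an alkyne.

Now to the energies. The saddle point and the minima on both sides are optimised at B3LYP-D3(BJ)/def2-SVP, and each other level we look at is a single point on those structures. How high is the barrier at the level of the geometry? How large is the reaction energy? And how far do these numbers differ from one level to the next?

Unless the sentence names something else, read every energy as electronic energy at B3LYP-D3(BJ)/def2-SVP in the gas phase and every barrier as measured from the separated molecules. For the climb from the two molecules, the calculation gives a 3.4 kcal/mol barrier in electronic energy above the separated molecules at B3LYP-D3(BJ)/def2-SVP in the gas phase. For the whole step we have a reaction energy that comes to -94.6 kcal/mol in electronic energy between the separate, relaxed molecules of the two sides at B3LYP-D3(BJ)/def2-SVP in the gas phase.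

Let us keep the functional and change the basis set. This single point yields a 5.3 kcal/mol barrier in electronic energy above the separated molecules at B3LYP-D3(BJ)/def2-TZVP//B3LYP-D3(BJ)/def2-SVP in the gas phase. With B3LYP-D3(BJ)/def2-SVP as the reference, B3LYP-D3(BJ)/def2-TZVP//B3LYP-D3(BJ)/def2-SVP gives a barrier, counted from the separated molecules, that is 1.9 kcal/mol higher, in electronic energy in the gas phase. For the two ends of the step, the same structures give a reaction energy that comes to -88.8 kcal/mol in electronic energy between the separate, relaxed molecules of the two sides at B3LYP-D3(BJ)/def2-TZVP//B3LYP-D3(BJ)/def2-SVP in the gas phase.

Next we take another functional with another basis set. Here the calculation arrives at a 4.9 kcal/mol barrier in electronic energy above the separated molecules at M06-2X/6-31G(d)//B3LYP-D3(BJ)/def2-SVP in the gas phase. With B3LYP-D3(BJ)/def2-SVP as the reference, M06-2X/6-31G(d)//B3LYP-D3(BJ)/def2-SVP gives a barrier, counted from the separated molecules, that is 1.5 kcal/mol higher, in electronic energy in the gas phase. Between the two ends of the step we now read a reaction energy that comes to -100.7 kcal/mol in electronic energy between the separate, relaxed molecules of the two sides at M06-2X/6-31G(d)//B3LYP-D3(BJ)/def2-SVP in the gas phase.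

One level is left on our board, with a third functional. On the same saddle point it gives a 7.8 kcal/mol barrier in electronic energy above the separated molecules at ωB97X-D/def2-TZVP//B3LYP-D3(BJ)/def2-SVP in the gas phase. With B3LYP-D3(BJ)/def2-SVP as the reference, ωB97X-D/def2-TZVP//B3LYP-D3(BJ)/def2-SVP gives a barrier, counted from the separated molecules, that is 4.4 kcal/mol higher, in electronic energy in the gas phase. For the whole step, this single point has a reaction energy that comes to -96.9 kcal/mol in electronic energy between the separate, relaxed molecules of the two sides at ωB97X-D/def2-TZVP//B3LYP-D3(BJ)/def2-SVP in the gas phase.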